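`Br[C:3]#[N+:6][O-:9].CC[C:7](C)=[CH2:5]>>CC[C@@:7]1(C)[C:3](Br)=[N:6][O:9][CH2:5]1`

`C1CC1[C:3]#[N+:6][O-:9].CC[C:7](C)=[CH2:5]>>CC[C@@:7]1(C)[C:3](C2CC2)=[N:6][O:9][CH2:5]1`

Each of the two reactions drawn here, read from left to right, is a 1,3-dipolar cycloaddition of a nitrile oxide to an alkene.

The bromo member and the cyclopropyl member share one alkene: C5 is its terminal methylene carbon, and C7, the other end of the double bond, carries a methyl and an ethyl group. They also share the reacting chain of the nitrile oxide, in which C3 is triply bonded to the positively charged N6, and N6 is singly bonded to the negatively charged O9. Two bonds form in each reaction: C3-C7 and O9-C5. C7-C5 drops to a single bond, and C3-N6 is drawn as a double bond in the product. No atom leaves either molecule. The one group that is changed stands directly on C3, an atom that gains a bond: a bromine atom in the bromo member, and in the cyclopropyl member a cyclopropyl group, attached through one of its ring carbons. Each product is a five-membered ring of three carbons, one nitrogen and one oxygen. Read round the ring, the atoms are C3, N6, O9, C5 and C7; C3 retains the changed group, and C7, now bonded to C3 and C5, retains its methyl and ethyl groups.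

A gap is called only where it is larger than 1.0 kcal/mol; the zero of both barriers is the separated molecules; the geometries come from B3LYP-D3(BJ)/def2-SVP for both levels; electronic energy and the gas phase apply to every barrier here.

The bromo member comes to a barrier of 7.7 kcal/mol at B3LYP-D3(BJ)/def2-SVP, the cyclopropyl member to one of 12.6 kcal/mol: the two lie 4.9 kcal/mol apart, and the bromo member has the lower barrier.

At ωB97M-V/def2-TZVP one finds a barrier of 13.0 kcal/mol for the bromo member and of 17.2 kcal/mol for the cyclopropyl member; the bromo member's is the lower by 4.2 kcal/mol.

From B3LYP-D3(BJ)/def2-SVP to ωB97M-V/def2-TZVP the bromo member's barrier moves by +5.3 kcal/mol and the cyclopropyl member's by +4.6 kcal/mol; with its sign, as the cyclopropyl member's barrier less the bromo member's, the gap reads +4.9 kcal/mol and then +4.2 kcal/mol: a move of 0.7 kcal/mol.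

For the 781 pairs counted in this class, which 884 reactions make up, a barrier's move has a median size of 4.8 kcal/mol, a gap's move one of 0.3 kcal/mol, and eight of ten gaps move by no more than 0.6 kcal/mol; 445 of the pairs have a gap that is called at B3LYP-D3(BJ)/def2-SVP: at ωB97M-V/def2-TZVP the order is kept in 409 of these, turned round in none and too close to call in 36; the count takes in this pair too.

When a further pair of the class is taken up, the estimate of the gap at ωB97M-V/def2-TZVP is the gap at B3LYP-D3(BJ)/def2-SVP, to within 0.6 kcal/mol in eight cases of ten; the barriers themselves move at least twice as far: 4.8 kcal/mol in the median against 0.3 kcal/mol; none of these numbers says how accurate either level is.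

For this pair the gap's move is 0.7 kcal/mol: beyond the 0.6 kcal/mol that covers eight cases of ten; the order of the two holds, with the bromo member the lower at B3LYP-D3(BJ)/def2-SVP as at ωB97M-V/def2-TZVP.

How often such an estimate holds was counted on some computed cases of the class; for further cases it may hold less often.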